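Two bonds have to be made in `C[C:5]#[N+:7][CH2-:9].COC(=O)C[C:4](C)=[CH2:1]>>COC(=O)C[C@@:4]1(C)[CH2:9][N:7]=[C:5](C)[CH2:1]1`: C5-C1 and C9-C4. No bond is drawn as breaking outright. C1-C4 drops to a single bond.

What does each molecule bring to these bonds? One molecule, `[CH2-:9][N+:7]#[C:5]C`, has C5, which carries a methyl group, triply bonded to N7. N7 bears the formal positive charge and is joined to C9, a methylene end with the formal negative charge. The other molecule, `[CH2:1]=[C:4](C)CC(=O)OC`, has its double bond between C1, a methylene end, and C4, which carries a methyl group and a side chain ending in the ester group.

Which ring do these bonds close? C5 is joined to C1 and C9 to C4, so C4, C9, N7, C5 and C1 make up a ring of five atoms in `COC(=O)C[C@@:4]1(C)[CH2:9][N:7]=[C:5](C)[CH2:1]1`, with N7 doubly bonded to C5. The step drawn here, read from left to right, is a 1,3-dipolar cycloaddition of a nitrile ylide to an alkene.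

The saddle point and the minima on both sides were optimised at B3LYP-D3(BJ)/def2-SVP, and every other level here is a single point on those geometries. How high does each level place the saddle point, and how far apart do the levels stand? What follows is electronic energy at B3LYP-D3(BJ)/def2-SVP in the gas phase, with each barrier counted from the separated molecules, wherever nothing else is named.

Passing the saddle point takes a barrier of 5.1 kcal/mol at B3LYP-D3(BJ)/def2-SVP in the gas phase, in electronic energy, above the separated molecules. The first single point delivers a barrier of 5.6 kcal/mol at M06-2X/6-31G(d)//B3LYP-D3(BJ)/def2-SVP in the gas phase, in electronic energy, above the separated molecules. The second one comes to a barrier of 8.1 kcal/mol at ωB97X-D/6-311+G(d,p)//B3LYP-D3(BJ)/def2-SVP in the gas phase, in electronic energy, above the separated molecules.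

What energy lies between the two sides of the drawn reaction? The step carries a -73.6 kcal/mol reaction energy at B3LYP-D3(BJ)/def2-SVP in the gas phase, in electronic energy, between the separate, relaxed molecules of the two sides. The first single point delivers a -84.4 kcal/mol reaction energy at M06-2X/6-31G(d)//B3LYP-D3(BJ)/def2-SVP in the gas phase, in electronic energy, between the separate, relaxed molecules of the two sides. The second one comes to a -79.7 kcal/mol reaction energy at ωB97X-D/6-311+G(d,p)//B3LYP-D3(BJ)/def2-SVP in the gas phase, in electronic energy, between the separate, relaxed molecules of the two sides.

What separates each single-point barrier from the barrier at the geometry's own level? From B3LYP-D3(BJ)/def2-SVP to M06-2X/6-31G(d)//B3LYP-D3(BJ)/def2-SVP the barrier, counted from the separated molecules, moves by 0.5 kcal/mol: the two values count as about the same; both barriers are in electronic energy in the gas phase. From B3LYP-D3(BJ)/def2-SVP to ωB97X-D/6-311+G(d,p)//B3LYP-D3(BJ)/def2-SVP the barrier, counted from the separated molecules, rises by 3.0 kcal/mol; both barriers are in electronic energy in the gas phase.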